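Which bonds have to be made and broken in `CC[C:7](/[CH:6]=[N:3]/c1ccc(F)cc1)=[N+:2]=[N-:8]>>CC[c:7]1[cH:6][n:3](-c2ccc(F)cc2)[n:8][n:2]1`? N3-N8 has to be made, and no link between two atoms has to be broken outright. As drawn, from left to right, this step is a ring closure of an alpha-diazoimine to a 1,2,3-triazole.

What is the reactant? It is an open chain. C7 bears an ethyl group and heads the diazo unit, in which C7 is double-bonded to N2 and N2 double-bonded to N8, with a positive formal charge on N2 and a negative one on N8. C7 is also bonded to C6, which bears one hydrogen and is double-bonded to N3. N3 carries a phenyl ring with fluorine in the para position.

Which atoms meet? N8, the end of the diazo unit, and N3, the imine nitrogen, stand at the two ends of the chain that runs through N2, C7 and C6.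

Which other bonds change as drawn? N3-C6 drops to a single bond, and so does C7-N2. C6-C7 gains double-bond character.

What is new in the product? It holds a neutral five-membered ring of three nitrogens and two carbons, the triazole, and the formal charges on N2 and N8 are gone. N3 now has three single bonds, one of them to the fluorophenyl group, and C6 keeps its hydrogen as a ring carbon.

The class here is one where one molecule passes through the saddle point; the barriers stand above the minimum at the reactant end of the path, and B3LYP-D3(BJ)/def2-SVP supplied energies, geometries and harmonic frequencies, for an ideal gas at 298.15 K and 1 atm. From electronic to Gibbs free energy a barrier adds three changes: zero-point energy, thermal enthalpy, and entropy times minus the temperature. In free energy the barrier of this step reads 7.5 kcal/mol, in electronic energy 7.0 kcal/mol: they differ by the correction, +0.5 kcal/mol. The entropy term alone comes to +1.3 kcal/mol: a single molecule keeps its translation and nearly all its rotation on the way to the saddle point. In the 39 steps counted for this class the median correction is +0.8 kcal/mol, four in five from +0.2 kcal/mol to +1.1 kcal/mol; this step's correction lies inside that range. To estimate a further step of this class, add 0.8 kcal/mol to its electronic barrier and expect to be within 0.6 kcal/mol, as for at least four in five counted steps. Checked on this step itself: 7.8 kcal/mol from the rule, 7.5 kcal/mol from the calculation, a distance of 0.3 kcal/mol, inside the margin.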